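Bonds to make and break, read off `[BH3-:8][NH3+:5].C[C:6](c1c(F)c(F)c(F)c(F)c1F)=[O:3]>>[BH2:8][NH2:5].C[C@H:6](c1c(F)c(F)c(F)c(F)c1F)[OH:3]`: H5-O3 and H8-C6 form, H5-N5 and B8-H8 break. The step drawn here, read from left to right, is a transfer of two hydrogens from an amine borane to a carbonyl group.

Partners on the left, for later me. The amine borane here is the parent compound, ammonia borane: one boron, B8, joined to one nitrogen, N5, by a single bond as drawn, with a formal minus charge on B8 and a formal plus charge on N5. Each of the two atoms carries three hydrogens and nothing else. H8 is one of the three on B8, and H5 is one of the three on N5. The two hydrogens that move therefore start on neighbouring atoms.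

The carbonyl partner is a ketone. C6 is the carbonyl carbon, double-bonded to O3, and it bears a methyl group and a pentafluorophenyl ring: a six-membered carbon ring with fluorine on all five positions left free by the link to C6. Neither C6 nor O3 has a hydrogen as drawn.

The pairing as drawn: H8 goes from B8 to C6, and H5 goes from N5 to O3. C6-O3 drops to a single bond. No bond of the fluorinated ring or of the methyl group is on the list of changes.

New on the right: C6 now bears the former H8 and is a stereocentre, drawn as one enantiomer, and O3 bears the former H5 as the hydroxyl group of a secondary alcohol. The other product is aminoborane, with two hydrogens each on B8 and N5 and no formal charges as drawn.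

Electronic energies in the gas phase, barriers from the complex of the two partners; both levels on geometries from B3LYP-D3(BJ)/def2-SVP. From the separated molecules this step's barrier at B3LYP-D3(BJ)/def2-SVP reads -1.1 kcal/mol: the minus sign means that the saddle point lies below them; they first bind to a complex 13.9 kcal/mol below them, and from that complex the barriers here are counted. Keep basis-set superposition in mind: with a double-zeta basis, partners that sit close use each other's basis functions, so the complex and the saddle point both come out a few kcal/mol too low relative to the separated molecules. The barrier of this step: 12.8 kcal/mol at B3LYP-D3(BJ)/def2-SVP; 16.1 kcal/mol at ωB97M-V/def2-TZVP; the move, +3.3 kcal/mol. Its class, 155 steps computed alike, has a median of +3.4 kcal/mol for that change, with eight of ten from +2.4 kcal/mol to +4.3 kcal/mol: this step lies inside that span. In eight of ten or more of these steps the class's median, added to the barrier at B3LYP-D3(BJ)/def2-SVP, gave the barrier at ωB97M-V/def2-TZVP to within 1.0 kcal/mol: on a next step of the class computed alike allow for that much. This step's own sum, 16.2 kcal/mol, misses its barrier at ωB97M-V/def2-TZVP by 0.1 kcal/mol: within the allowance; taken as it is, the barrier at B3LYP-D3(BJ)/def2-SVP misses that at ωB97M-V/def2-TZVP by 3.3 kcal/mol; this step is itself among the 155 steps counted.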